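Take the reaction as drawn and read off which groups sit at the reacting atoms: `Fc1cc(F)cc([C:1]#[N+:4][N-:9][CH:7]=[CH2:3])c1>>Fc1cc(F)cc([C:1]2=[N:4][N:9]=[CH:7][CH2:3]2)c1`. As drawn, from left to right, this step is a 1,5-electrocyclisation of an N-vinyl nitrile imine. What sits on C1? A phenyl ring with two fluorine atoms, each meta to C1, and C1 carries no hydrogen. C1 is the carbon end of a drawn triple bond to N4, and N4 carries the formal plus charge. Next to it stands N9, with the formal minus charge and no hydrogen. And on N9? A vinyl group: C7 bears one hydrogen and is joined by a double bond to C3, a methylene end with two hydrogens. You can read the reactant as an open chain of five atoms, C1, N4, N9, C7 and C3, with the difluorophenyl ring on one end and two hydrogens on the other.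

Which bonds must change? Join the two ends of that chain. C1-C3 is the one bond that forms, a new bond between two carbon atoms. Nothing breaks: every bond of the chain is still there in the product, and three of them are drawn with a new order. C1-N4 drops from a triple to a double bond. C7-C3 drops to a single bond. N9-C7 rises to a double bond. And the formal charges? The plus on N4 and the minus on N9 are gone. The product is a neutral five-membered ring of three carbon atoms and two adjacent nitrogen atoms. C1 now bears the difluorophenyl ring, C3 is the methylene of the ring, and C7 keeps its one hydrogen.

Counted from the reactant at its lowest located minimum: electronic energies, gas phase, geometries from B3LYP-D3(BJ)/def2-SVP throughout. -4.9 kcal/mol: by so much this step's barrier moves from M06-2X/def2-TZVP, 18.5 kcal/mol, to ωB97M-V/def2-TZVP, 13.6 kcal/mol. Over 99 steps of the class, computed alike, that change has a median of -4.1 kcal/mol; its middle eight tenths run from -5.1 kcal/mol to -3.7 kcal/mol: this step lies inside that span. Add the class's median to a barrier at M06-2X/def2-TZVP: in eight of ten or more of these steps the sum lay within 1.0 kcal/mol of the barrier at ωB97M-V/def2-TZVP; on a next step of the class allow for as much. For this step the sum is 14.4 kcal/mol and the barrier at ωB97M-V/def2-TZVP 13.6 kcal/mol: 0.8 kcal/mol apart, within the allowance; without the median added the miss is 4.9 kcal/mol; this step is itself among the 99 steps counted.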